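I start from the drawing: `c1cccc(-c2oc(/[CH:1]=[CH:3]/C(=O)Nc3ccc(c(c3)-c3nc4c(cccc4)o3)O)cc2)c1[N+](=O)[O-].[cH:2]1o[cH:5][cH:7][cH:8]1>>c1cccc2c1oc(n2)-c1cc(ccc1O)NC(=O)[C@@H:3]1[C@H:1]([C@H:5]2O[C@@H:2]1[CH:8]=[CH:7]2)c1ccc(-c2ccccc2[N+](=O)[O-])o1`

As drawn, the step is a Diels-Alder reaction.

I go through the reacting atoms. C3 and C1 are the two alkene carbons, each with one hydrogen. C3 carries the amide carbonyl. The amide nitrogen carries a phenol ring, and that ring bears a benzoxazole. C1 carries a furan ring, and a nitrophenyl group sits on that ring's other carbon next to oxygen. The second molecule is plain furan, with only hydrogens on its carbons. C5 and C2 are its two carbons bonded to oxygen. C7 and C8 lie between them.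

Now I list the changes. C1-C5 forms. C3-C2 forms. C3-C1 becomes a single bond. C5-C7 and C8-C2 drop to single bonds. C7-C8 becomes double. The ring oxygen keeps its bonds to C5 and C2, so in the product it bridges those two carbons.

That leaves open questions, and I take them one at a time. I commit to no answer ahead of the numbers. The neural network potential OrbMol v2 produced both energies and geometries. The potential imitates ωB97M-V/def2-TZVPD. Geometries and energies both include a correction from a small network taught on similar steps at the potential's target DFT level.

I go to the transition state. Which of the two new bonds is shorter there? C1-C5 at the saddle, 2.07 Å, is shorter than C3-C2, 2.13 Å. I set beside them C1-C5 measuring 1.57 Å at the product end and C3-C2 measuring 1.55 Å at the product end.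

I need one definition here: the charges and the Wiberg bond orders were computed with GFN2-xTB. The new bonds show C1-C5 with a bond order of 0.38 at the saddle point and C3-C2 with a bond order of 0.36. On the alkene I find C3-C1 with a bond order of 1.37. What do the bonds of the furan ring show? I find C5-C7 with a bond order of 1.30, C7-C8 with a bond order of 1.56 and C8-C2 with a bond order of 1.30.

Which partner gives electrons? Does charge go from the furan to the substrate, or the reverse? The furan has given up electron density at the transition state, and the substrate has taken up electron density at the saddle point.

Now the height. Counting starts at the separate molecules, in gas-phase electronic energy. For this step the calculation yields a 19.7 kcal/mol barrier. One starting conformer lies behind the barrier.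

Where does the step end? For the step as a whole I write down a -12.1 kcal/mol reaction energy between the separated, relaxed molecules of both sides.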